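Look at the reactant, `C/N=C1/C[CH2:9][O:8]1`, as it is drawn. You have a ring of four atoms: the oxygen O8, the methylene carbon C9 beside it, a second methylene carbon, and a carbon that carries an exocyclic double bond to a nitrogen bearing a methyl group. C9 holds two hydrogens, H9a and H9b, and is bonded directly to O8. With labels the step is `C/N=C1/C[CH2:9][O:8]1>>C/N=C1/C[C-:9]=[O+:8]1.[H][H]`.

Which bonds have to change? C9-H9a breaks. C9-H9b breaks. H9a-H9b forms, and dihydrogen leaves. Both hydrogens come off one carbon, so the reacting atoms C9, H9a and H9b make a ring of three atoms at the transition state. In the product `C/N=C1/C[C-:9]=[O+:8]1`, C9 is drawn with a negative formal charge and O8 with a positive one, and C9-O8 rises to a double bond.

What would you expect from the structures alone? A forecaster who saw no number reasoned that two strong bonds to hydrogen are given up while only one new bond is made. It reasoned that the carbon left behind would be a costly divalent centre even with the lone pair of O8 filling its vacancy, so it expected a very costly barrier. The forecaster thought that the imine and the small ring would help only slightly against that cost. With the reaction expected to run strongly upward in energy, the forecaster concluded that the transition state would be late. The forecaster argued that the two hydrogens on C9 are almost equivalent and must both engage for dihydrogen to form, so the two bonds from C9 should lengthen together. It expected no further separate event on the way to the product, so the path should run in a single stage.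

Now walk the path from the reactant end. Two conventions come ahead of the numbers. On energies: unless something else is named, an energy here is an electronic energy at B3LYP-D3(BJ)/def2-SVP in the gas phase, and a barrier is counted from the minimum at the reactant end of the path. On bonding: by bond order is meant the Wiberg bond order in the IAO basis, by charge the IAO charge.

Where do the three reacting atoms stand near the start of the stretch? The calculation finds that 8% into the stretch of the path in which the bonds change, the electronic energy at B3LYP-D3(BJ)/def2-SVP in the gas phase stands at 75.3 kcal/mol above the minimum at the reactant end of the path; H9a-H9b is 1.31 Å long (bond order 0.05), C9-H9a is 1.54 Å long (0.83), C9-H9b is 1.11 Å long (0.88). Compare for yourself the two bonds from C9 there, and note how close the two hydrogens already are. Those bonds lengthen less evenly than the forecaster guessed, with C9-H9a much the longer at this point.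

How high is the top? For the crest of this path the calculation gives a barrier of 94.3 kcal/mol in electronic energy above the minimum at the reactant end of the path at B3LYP-D3(BJ)/def2-SVP in the gas phase. On the same geometries a second treatment gives a barrier of 97.6 kcal/mol in electronic energy above the minimum at the reactant end of the path at ωB97M-V/def2-TZVP//B3LYP-D3(BJ)/def2-SVP in the gas phase. On the height, the blind forecast of 82.0 kcal/mol for the barrier in electronic energy above the minimum at the reactant end of the path at B3LYP-D3(BJ)/def2-SVP in the gas phase came out 12.3 kcal/mol too low.

And where along the stretch does that top lie? According to the calculation, the transition state comes at 37% of the stretch of the path in which the bonds change. On its character, the blind forecast that the transition state would be late does not hold: judged by how far the bond changes have come, the transition state is central.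

What about the sequence of the bond changes? The calculation says that C9-H9a is half changed at 39% of the stretch of the path in which the bonds change, and that C9-H9b is half changed at 43% of that stretch. For the new bond, H9a-H9b is half changed at 44% of that stretch. On the sequence: the blind forecast that the two bonds would change together along the path has the numbers leaning against it: they put C9-H9a ahead of C9-H9b, clearly so in length, though not by enough on every measure for a firm call.

Does the path pause anywhere between the two ends? On its shape, the forecast that the path would run in one stage holds: along the path the bonds change in one stage.

Finally, look at the product end, at the distance of each hydrogen from C9 and at the pair of hydrogens itself: the calculation finds that 98% into the stretch of the path in which the bonds change, the electronic energy at B3LYP-D3(BJ)/def2-SVP in the gas phase stands at 84.8 kcal/mol above the minimum at the reactant end of the path; H9a-H9b is 0.77 Å long (bond order 0.93), C9-H9a is 2.67 Å long (0.06), C9-H9b is 2.04 Å long (0.07).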